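The reactant `[H]/[N:8]=[C:9](/[C:3](=C)C)[C:7](=[NH:4])[N:5]=C` is an open chain built around the bond between two imine carbons, C7 and C9. C9 carries an imine nitrogen with one hydrogen, called N8 in the labelling of channel 2, and the isopropenyl group, attached through C3. C7 carries its own imine nitrogen with one hydrogen, N4 in the labelling of channel 1, and a second nitrogen, N5, which is doubly bonded to a terminal methylene group. Both channels give the same product, `[H]/N=C1\NC1(N=C)C(=C)C`, a three-membered ring of two carbons and one nitrogen with an imine group outside the ring.

The fork lies in which substituent changes its carbon and which nitrogen becomes the ring nitrogen. Channel 1 reads `[H]/N=[C:9](\[C:7](N=C)=[NH:4])[C:3](=C)C>>[H]/N=[C:9]1\[NH:4][C:7]1(N=C)[C:3](=C)C`. Between reactant and product C9-C3 breaks, C7-C3 forms, and C9-N4 forms; C7-N4 drops to a single bond. Channel 2 reads `[H]/[N:8]=[C:9](/C(=C)C)[C:7](=N)[N:5]=C>>[H]/N=[C:7]1\[NH:8][C:9]1(C(=C)C)[N:5]=C`. Here C7-N5 breaks, C9-N5 forms, and C7-N8 forms; C9-N8 drops to a single bond. In each channel the reacting atoms form a ring of four atoms at the transition state.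

The forecaster pictured each transition state as a bridged species in which the migrating atom would bind both carbons at once. The forecaster reasoned that a nitrogen with a lone pair should bridge two carbons readily, since that pair could supply the electrons for the new contact. An alkenyl carbon could bridge through its pi system, but the forecaster thought that such a bridge would be poor in electrons. The forecaster argued that the isopropenyl group would also have to give up its conjugation with the neighbouring imine. The forecaster judged that the two ring-closing nitrogens should count alike, so that the migrating group should decide the difference. The forecaster expected that the nitrogen shift would have the lower barrier.

For the energies, the level is B3LYP-D3/TZVP in the gas phase and the energies are given in electronic energy, unless something else is named; a barrier is counted from the reactant as the data set optimised it on its own. The energies are the RGD1 data set's own, at B3LYP-D3/TZVP; the set assigned each saddle point to its reaction with a trained classifier and reports no path followed from any of them at a DFT level; bond orders and charges are ours, at B3LYP-D3(BJ)/def2-SVP on the data set's geometries. On which barrier lies below the other: the blind forecast that channel 2 would have the lower barrier holds: the barrier in electronic energy at B3LYP-D3/TZVP in the gas phase (above the reactant as the data set optimised it on its own) on channel 2, 80.1 kcal/mol, is lower than that on channel 1, 88.4 kcal/mol. The blind forecast of 6.0 kcal/mol for the gap by which channel 2 would lie below the other, both barriers taken in electronic energy at B3LYP-D3/TZVP in the gas phase (above the reactant as the data set optimised it on its own), came out 2.3 kcal/mol too small. In the calculation channel 2 has the lower barrier of the two channels told here, and the barrier in electronic energy at B3LYP-D3/TZVP in the gas phase (above the reactant as the data set optimised it on its own) of channel 2 lies 8.3 kcal/mol below that of channel 1. The two product sides are the same molecule, and the reaction energy in electronic energy at B3LYP-D3/TZVP in the gas phase (between the molecules of the two sides, each as the data set optimised it on its own) on channel 1, 25.5 kcal/mol, and that on channel 2, 25.5 kcal/mol, are about the same.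

What sets the two saddle points apart is read from bond orders and charges; the charges are IAO charges and the bond orders are of Wiberg's kind, in the IAO basis, at B3LYP-D3(BJ)/def2-SVP on the data set's geometries. As to position, the transition state is central in both channels. Averaged over the bonds, the mean share of their change in bond order that the three forming and breaking bonds have made at the transition state of channel 1, 45%, and that at the transition state of channel 2, 49%, are about the same. Within channel 1 the ring-closing bond is set against the two bonds of the migrating carbon: at the transition state of channel 1, C9-N4 is less advanced than C7-C3, and at the transition state of channel 1, C9-N4 is less advanced than C9-C3. Channel 2 allows all three pairs to be compared. At the transition state of channel 2, C7-N5 is further along than C9-N5, and at the transition state of channel 2, C7-N8 is less advanced than C9-N5. How evenly the bonds share the change is expressed by the synchronicity: the synchronicity at the transition state of channel 1, 0.70, is larger than that at the transition state of channel 2, 0.63. The charges on the four reacting atoms complete the picture. The calculation finds C3 with a charge of 0.05 e at the transition state of channel 1, C9 with a charge of 0.23 e and C7 with a charge of 0.24 e. The ring-closing nitrogen appears as N4 with a charge of -0.64 e. The other saddle point has N5 with a charge of -0.34 e at the transition state of channel 2, C9 with a charge of 0.19 e and C7 with a charge of 0.27 e, and its ring-closing nitrogen is N8 with a charge of -0.56 e.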